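The question is how high the barrier of the step `c1cccc(-c2c(C(F)(F)F)c[c:1](NC(c3c(c4c(n(c3)C)cc(CO)cc4)=O)=O)[cH:4][cH:5]2)c1.[CH3:2]>>c1cccc(C2=C(C=[C:1]([C@H:4]([CH:5]2)[CH3:2])NC(=O)c2cn(c3c(c2=O)ccc(CO)c3)C)C(F)(F)F)c1` stands and how long C4-C2 measures at its transition state.

The forecaster pictured the methyl radical adding to C4 and that carbon turning pyramidal as the ring became a cyclohexadienyl radical. It reasoned that spin would sit mainly on C5, on C1 and on the ring carbon bearing the trifluoromethyl group. It argued that the amide nitrogen on C1 should give some stabilization by donating into the radical. The forecaster thought that the trifluoromethyl group should make the ring more electron-poor, which should suit the slightly nucleophilic methyl radical. The phenyl group was thought to contribute little from a carbon with little spin. The forecaster judged that C4 should cost little to reach with only a hydrogen on it. It assumed a plain unsubstituted ring as its reference and expected these groups to lower that electronic barrier. It reasoned that two species becoming one should add a free energy penalty from lost translational and rotational freedom. The forecaster concluded that these two parts should give its free energy barrier. It judged the step exothermic in electronic terms, so the transition state should be early and C4-C2 should stay long.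

In kind, the step is an attack of a small carbon radical at a ring carbon of a six-membered aromatic ring. As drawn, C1-C4 and C4-C5 drop to a single bond in the product, and C4-C2 forms there as a new bond. Counting starts at the separated molecules, with gas-phase free energy (low modes after Grimme, at 298 K and 1 atm). Both geometries and energies are those of a neural network potential, OrbMol v2.

For the balance of the two sides the computation returns a -6.2 kcal/mol reaction energy between the isolated, relaxed molecules of both sides. The height of the step comes out as a barrier that comes to 18.0 kcal/mol. The blind guess of 16.5 kcal/mol for the barrier ended up 1.5 kcal/mol too low. The path was traced from a single starting conformer.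

In the ring around C4 the computed structure has C1-C4 measuring 1.39 Å at the reactant end and C4-C5 measuring 1.38 Å at the path's reactant end. On the other side of the step stand C1-C4 measuring 1.50 Å at the product end, C4-C5 measuring 1.49 Å in the path's last minimum and C4-C2 measuring 1.54 Å in the path's last minimum. Then comes the picture the question asked for, with C1-C4 of length 1.42 Å in the transition state and C4-C5 measuring 1.41 Å at the transition state. The bond in question appears there as C4-C2 measuring 2.20 Å at the saddle. The forecast of 2.29 Å for C4-C2 came out 0.09 Å too long. The potential imitates ωB97M-V in def2-TZVPD. A shift fitted to DFT on like steps raised the energy of the separated reactants by four tenths of a kcal/mol.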